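Which bonds have to be made here? Read them off this reaction: `CC[N+:7](=[CH2:2])[O-:1].COC(OC)[C:6]#[CH:3]>>CC[N:7]1[CH2:2][C:6](C(OC)OC)=[CH:3][O:1]1`. Two bonds form, C2-C6 and O1-C3. On the left, N7 carries the positive formal charge and the ethyl group, O1 carries the negative formal charge, and C2 is a methylene end double-bonded to N7. The other molecule has its triple bond between C6 and C3, and C6 bears the carbon with the two methoxy groups. C2-N7 drops to a single bond. C6-C3, a triple bond on the left, stands as a double bond on the right. In the product, N7, C2, C6, C3 and O1 make a ring of five atoms, and you find no formal charge left on the drawing.

The step drawn here, read from left to right, is a 1,3-dipolar cycloaddition of a nitrone to an alkyne.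

At the saddle point the reacting atoms form a ring of five atoms. That saddle point and the minima on both sides were optimised at B3LYP-D3(BJ)/def2-SVP, and every other level here is a single point on those geometries. Keep in mind the setting, unless another is named: electronic energy, B3LYP-D3(BJ)/def2-SVP, the gas phase, with a barrier measured from the separated molecules.

So what is open? How high is the barrier of this step? How far does that number differ from one level to another? And what does the reaction energy come to at each of them?

Take the differences to begin with. Which level do you look at first? The one that changes the basis set alone. Going from B3LYP-D3(BJ)/def2-SVP to B3LYP-D3(BJ)/6-31G(d)//B3LYP-D3(BJ)/def2-SVP, in electronic energy in the gas phase, moves the barrier, counted from the separated molecules, by 0.3 kcal/mol: the two values count as about the same. Next, take a level whose name differs in both of its parts. Going from B3LYP-D3(BJ)/def2-SVP to PBE0-D3(BJ)/def2-TZVP//B3LYP-D3(BJ)/def2-SVP, in electronic energy in the gas phase, raises the barrier, counted from the separated molecules, by 3.7 kcal/mol. And the remaining level? Going from B3LYP-D3(BJ)/def2-SVP to M06-2X/def2-TZVP//B3LYP-D3(BJ)/def2-SVP, in electronic energy in the gas phase, raises the barrier, counted from the separated molecules, by 6.8 kcal/mol.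

Now for the barriers themselves, in the same order. Your computed starting value is a barrier that comes to 4.8 kcal/mol above the separated molecules, in electronic energy at B3LYP-D3(BJ)/def2-SVP in the gas phase. Next in line stands a barrier that comes to 4.5 kcal/mol above the separated molecules, in electronic energy at B3LYP-D3(BJ)/6-31G(d)//B3LYP-D3(BJ)/def2-SVP in the gas phase. The third value is a barrier that comes to 8.5 kcal/mol above the separated molecules, in electronic energy at PBE0-D3(BJ)/def2-TZVP//B3LYP-D3(BJ)/def2-SVP in the gas phase. The list closes with a barrier that comes to 11.6 kcal/mol above the separated molecules, in electronic energy at M06-2X/def2-TZVP//B3LYP-D3(BJ)/def2-SVP in the gas phase.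

What about the two ends of the step, the separate molecules on the left and the ring on the right? For this pair the calculation starts with a reaction energy of -53.0 kcal/mol between the separate, relaxed molecules of the two sides, in electronic energy at B3LYP-D3(BJ)/def2-SVP in the gas phase. Next you read a reaction energy of -54.9 kcal/mol between the separate, relaxed molecules of the two sides, in electronic energy at B3LYP-D3(BJ)/6-31G(d)//B3LYP-D3(BJ)/def2-SVP in the gas phase. The third entry is a reaction energy of -53.7 kcal/mol between the separate, relaxed molecules of the two sides, in electronic energy at PBE0-D3(BJ)/def2-TZVP//B3LYP-D3(BJ)/def2-SVP in the gas phase. The fourth is a reaction energy of -50.4 kcal/mol between the separate, relaxed molecules of the two sides, in electronic energy at M06-2X/def2-TZVP//B3LYP-D3(BJ)/def2-SVP in the gas phase.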